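Drawn as `C[N@+:1](c1ccc(Cl)cc1)([CH2:2][C:3]#[CH:8])[O-:7]>>C[N:1](c1ccc(Cl)cc1)[O:7][CH:8]=[C:3]=[CH2:2]`, the step has a para-chlorophenyl group and a methyl group on the reacting nitrogen N1, and a terminal alkyne carbon C8 at the far end of the chain that runs from N1 through C2 and C3. The step drawn here, read from left to right, is a [2,3] shift of propargylamine N-oxides to O-allenyl hydroxylamines. The reactant `[CH:8]#[C:3][CH2:2][N@@+:1](C)([O-:7])c1ccc(Cl)cc1` is one overall neutral molecule with two formal charges inside it, plus on N1 and minus on O7. N1 is also a stereocentre as drawn. C2 is a methylene carbon, and C8 carries one hydrogen. In the reactant, O7 reaches C8 only through N1, C2 and C3. The product `[CH2:2]=[C:3]=[CH:8][O:7][N:1](C)c1ccc(Cl)cc1` is likewise one molecule, now with no formal charge on any atom and no stereocentre drawn at N1. Its three carbons C8, C3 and C2 make up an allene, with C2 as the methylene end and C8 as the end that bears O7. The new bond on the product side is C8-O7, which joins the oxygen to the former alkyne end. The bond that is gone is C2-N1, which leaves the methylene carbon with no bond to nitrogen. C8-C3, a triple bond in the reactant, is a double bond in the product, and C3-C2 rises to a double bond. Both reaction energies are taken between the reactant and the product, each at its lowest located minimum, the reactant side's energy being taken off the product side's; energies, geometries and harmonic frequencies alike come from B3LYP-D3(BJ)/def2-SVP, gas phase; in this class one molecule becomes another; 298.15 K, every species an ideal gas at 1 atm; the entropy term means minus the temperature times the entropy of the product side less that of the reactant side, so lost entropy shows as a plus. This step's reaction energy: -25.7 kcal/mol in electronic energy, -27.3 kcal/mol in free energy; the correction is -1.6 kcal/mol. -1.5 kcal/mol is the entropy term by itself: with the count of molecules unchanged, translation carries over and rotation nearly so; zero-point energy and thermal enthalpy make up the other -0.1 kcal/mol of the correction. Whatever the class, over 17,607 computed steps in which one molecule becomes another, the largest with 26 non-hydrogen atoms, the corrections centre on a median of +0.1 kcal/mol, with four in five between -1.6 kcal/mol and +3.1 kcal/mol; for any such step of a class not counted here the rule by the count of molecules lets the electronic reaction energy stand as the estimate; margin 3.0 kcal/mol. Taken by itself, this class has 36 counted steps with a median correction of -1.8 kcal/mol, and -2.7 kcal/mol to -1.6 kcal/mol holds four in five; this step's own correction lies at the upper end of that range. For a further step of the class: take 1.8 kcal/mol off its electronic reaction energy to obtain the one in free energy; margin 0.9 kcal/mol (how far that range reaches from its median: at least four in five of the counted steps stay within that margin); the two margins come from how far the corrections scatter; the error of the level itself is in neither. Here the rule by the count of molecules leaves -25.7 kcal/mol as it stands, and the calculation gives -27.3 kcal/mol: a gap of 1.6 kcal/mol, inside that rule's margin of 3.0 kcal/mol. With the class's median instead, -25.7 kcal/mol less 1.8 kcal/mol makes -27.5 kcal/mol, 0.2 kcal/mol away from the computed -27.3 kcal/mol, inside the class's margin of 0.9 kcal/mol; of the two the class's rule lands nearer. For steps of this kind the more reliable ωB97M-V/def2-TZVP puts the electronic reaction energy about 6 kcal/mol higher than B3LYP-D3(BJ)/def2-SVP does, which would make it about -20 kcal/mol for this step.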